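`COC[C:5]1=[CH:7][C:6](=O)[C@H:3]1[Si](C)(C)C>>COC/[C:5]([CH:7]=[C:6]=O)=[CH:3]/[Si](C)(C)C`

`C[Si](C)(C)[C@H:3]1[C:6](=O)[CH:7]=[C:5]1C1CC1>>C[Si](C)(C)/[CH:3]=[C:5](/C1CC1)[CH:7]=[C:6]=O`

One class holds both reactions shown: taken from left to right as drawn, either one is an electrocyclic ring opening of a cyclobutenone to a vinylketene.

The single change between the two structures is the group on C5: a methoxymethyl group in the methoxymethyl member, a cyclopropyl group in the cyclopropyl member. The left-hand side of each reaction is a cyclobutenone, a four-membered ring bearing a trimethylsilyl group. Its ring atoms are C3, C5, C7 and C6: C6 carries the carbonyl oxygen, C3 carries a hydrogen and the trimethylsilyl group, and C5 and C7 share the ring's double bond. The right-hand side of each reaction is an open-chain vinylketene, in which C6 is the ketene carbon at one end of the chain and C3 bears the trimethylsilyl group at the other. The same bonds change in both members. C6-C3 breaks, so the ring is gone. C5-C3 rises to a double bond, C6-C7 rises to a double bond, and C7-C5 drops to a single bond. On each side the changed group is bonded directly to C5, an atom whose bonds change: on the left-hand side C5 is a ring atom, and on the right-hand side it is the branch point of the chain, joined to C3 and C7.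

Reactants and products keep the structures optimised at B3LYP-D3(BJ)/def2-SVP, at whichever level their energy is computed; what is compared throughout is the electronic reaction energy in the gas phase; both reaction energies are defined alike: the difference between the reactant and the product, each at its lowest located minimum, with the left-hand side subtracted; lower means more negative or less positive, and a lower member is named only where the two differ by more than 1.0 kcal/mol.

The reaction energies at B3LYP-D3(BJ)/def2-SVP are -3.9 kcal/mol (the methoxymethyl member) and 1.1 kcal/mol (the cyclopropyl member); the methoxymethyl member's reaction energy is the lower of the two, by 5.0 kcal/mol.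

At ωB97M-V/def2-TZVP the methoxymethyl member shows a reaction energy of -2.5 kcal/mol, the cyclopropyl member one of 2.0 kcal/mol; the two differ by 4.5 kcal/mol, with the methoxymethyl member the lower.

The cyclopropyl member's reaction energy less the methoxymethyl member's equals the energy of an exchange on paper, in which the cyclopropyl member's reaction runs forwards and the methoxymethyl member's backwards.

The step from B3LYP-D3(BJ)/def2-SVP to ωB97M-V/def2-TZVP changes the reaction energy of the methoxymethyl member by +1.4 kcal/mol and that of the cyclopropyl member by +0.9 kcal/mol; the difference was +5.0 kcal/mol and becomes +4.5 kcal/mol: a change of 0.5 kcal/mol.

From 307 reactions of this class 350 pairs were formed and counted: a reaction energy shifts by 2.2 kcal/mol in the median, a difference by 0.8 kcal/mol (sizes only); eight in ten differences change by 1.4 kcal/mol at most; of 259 pairs with a lower member at B3LYP-D3(BJ)/def2-SVP, that member is still the lower at ωB97M-V/def2-TZVP in 214, the other one in none, and the call is too close in 45; that count includes this pair.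

On a further pair from this class, take the difference as it stands at B3LYP-D3(BJ)/def2-SVP and use that value at ωB97M-V/def2-TZVP: eight pairs out of ten stay within 1.4 kcal/mol; the ranking is kept in 214 of 259 ranked pairs; single reaction energies are shifted at least twice as much, 2.2 kcal/mol against 0.8 kcal/mol in the median; agreement between the two settings is counted; the accuracy of either level is a separate matter.

For this pair the rule is off by 0.5 kcal/mol, a miss within the 1.4 kcal/mol that covers eight pairs in ten; and the methoxymethyl member keeps the lower reaction energy from B3LYP-D3(BJ)/def2-SVP to ωB97M-V/def2-TZVP.

How often such an estimate holds was counted on some computed cases of the class; for further cases it may hold less often.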